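In `[O:2]=[CH2:9].CN(N)[C:6](N)([NH2:4])[CH3:8]>>[H]/[N:4]=[C:6](\N)N(C)N.[OH:2][CH2:9][CH3:8]`, how much does the barrier depend on the kind of calculation, and what do I allow for on a next step of the same kind?

Start with the bonds: C9-C8 and O2-H4 have to be made, and C8-C6 and H4-N4 have to be broken. Sorted by what happens to the bonds, this step stands with steps that start from two molecules, from a public data set, recomputed alike, in which likewise a carbon-carbon bond forms, a hydrogen-oxygen bond forms, a carbon-carbon bond breaks, a hydrogen-nitrogen bond breaks, a carbon-nitrogen single bond becomes a double bond and a carbon-oxygen double bond becomes a single bond. The sorting looks at the changing bonds and at which of them share an atom, at nothing beyond in the molecules; the members hold up to 10 non-hydrogen atoms.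

Now the two molecules. Formaldehyde contributes C9, which carries two hydrogens, and O2, joined to C9 by a double bond. The other molecule is built round C6, a saturated carbon with four neighbours. One is the methyl carbon C8. One is N4, an amino nitrogen with two hydrogens, H4 among them. One is a second amino nitrogen. The fourth is a nitrogen that carries a methyl group and an amino group of its own. At the saddle point the reacting atoms form a ring of six atoms. On the product side, C9-O2 drops to a single bond, and that oxygen and carbon now belong to ethanol, with O2 bearing the former H4 and C9 bearing C8. C6-N4 rises to a double bond: C6 now bears three nitrogens and no carbon, and N4 bears one hydrogen.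

Geometries from B3LYP-D3(BJ)/def2-SVP; on them electronic energies in the gas phase, barriers from the separated molecules. This step's barrier reads 62.1 kcal/mol at M06-2X/def2-TZVP and 62.9 kcal/mol at ωB97M-V/def2-TZVP, a move by +0.8 kcal/mol. Of its class 98 steps are computed alike: for them that move has a median of +1.6 kcal/mol, and eight of ten lie between +0.6 kcal/mol and +2.7 kcal/mol: this step lies inside that span. What carries over to a next step computed alike is the barrier at M06-2X/def2-TZVP plus the class's median, with an allowance of 1.1 kcal/mol, as an estimate of the barrier at ωB97M-V/def2-TZVP: in the class itself that held for eight of ten or more of the steps. If nothing is added, this step's barrier at M06-2X/def2-TZVP is 0.8 kcal/mol off the one at ωB97M-V/def2-TZVP; the sum with the median, 63.7 kcal/mol, is 0.8 kcal/mol off, within the allowance. This step is itself among the 98 steps counted.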